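`C[C:3]#[C:9][C@@H:8](c1ncco1)[O:5][CH:7]=[CH2:1]`

I start with the ring in which the bonds change. Six reacting atoms make it up: C1, C7, O5, C8, C9 and C3. Here is the step as drawn: `C[C:3]#[C:9][C@@H:8](c1ncco1)[O:5][CH:7]=[CH2:1]>>C[C:3]([CH2:1][CH:7]=[O:5])=[C:9]=[CH:8]c1ncco1`.

I walk along the left side. C1 is the terminal carbon of the vinyl group, doubly bonded to C7. C7 carries O5, and O5 joins C8. C8 also carries a hydrogen and the oxazole ring. C8 is bonded to C9, C9 is triply bonded to C3, and C3 carries the methyl group.

Now the right side. C1-C3 forms as a new bond. O5-C8 breaks. C7-O5 rises to a double bond, and C7 is now an aldehyde carbon. C1-C7 drops to a single bond. C8-C9 rises to a double bond. C9-C3 goes from triple to double. C3, C9 and C8 now form an allene.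

That settles the bonds. Three things stay open. How high is the climb to the saddle point? From which point do I count it? What becomes of the number when the level changes on the same geometries?

As drawn, from left to right, this step is a propargyl Claisen-type [3,3]-sigmatropic rearrangement to an allene. In the computed transition state, the group on the carbon losing its bond to oxygen is pseudo-axial: seen along the breaking bond, it lies nearer than that carbon's hydrogen to the carbon beyond the oxygen; the pseudo-equatorial arrangement was not computed, so this barrier is that of the pseudo-axial arrangement alone and is not shown to be the reaction's lowest.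

Now I need an energy. Unless something else is named, an energy here is an electronic energy at ωB97M-V/def2-TZVP on geometries from B3LYP-D3(BJ)/def2-SVP in the gas phase, and a barrier is counted from the reactant at its lowest located minimum. The calculation gives a barrier in electronic energy above the reactant at its lowest located minimum at ωB97M-V/def2-TZVP//B3LYP-D3(BJ)/def2-SVP in the gas phase that comes to 31.4 kcal/mol.

Next, the zero. The reactant end of the path is a minimum of its own, and I take it as a second starting point. Counted from there, the step has a barrier in electronic energy above the minimum at the reactant end of the path at ωB97M-V/def2-TZVP//B3LYP-D3(BJ)/def2-SVP in the gas phase that comes to 29.8 kcal/mol.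

Now the level. I hold the structures fixed and change only the method for the energy. The barrier in electronic energy above the reactant at its lowest located minimum in the gas phase, always with the saddle point and the minima on both sides as optimised at B3LYP-D3(BJ)/def2-SVP, comes to 23.4 kcal/mol at B3LYP-D3(BJ)/def2-SVP, 31.4 kcal/mol at M06-2X/6-311+G(d,p), 25.8 kcal/mol at PBE0-D3(BJ)/def2-TZVP, 29.8 kcal/mol at ωB97X-D/6-311+G(d,p) and 31.4 kcal/mol at ωB97M-V/def2-TZVP.

I set each of three levels against the geometry's own level, one at a time. Set against B3LYP-D3(BJ)/def2-SVP, M06-2X/6-311+G(d,p)//B3LYP-D3(BJ)/def2-SVP raises the barrier, counted from the reactant at its lowest located minimum, by 8.0 kcal/mol, both in electronic energy in the gas phase. Now the next one. Set against B3LYP-D3(BJ)/def2-SVP, PBE0-D3(BJ)/def2-TZVP//B3LYP-D3(BJ)/def2-SVP raises the barrier, counted from the reactant at its lowest located minimum, by 2.4 kcal/mol, both in electronic energy in the gas phase. One more. Set against B3LYP-D3(BJ)/def2-SVP, ωB97X-D/6-311+G(d,p)//B3LYP-D3(BJ)/def2-SVP raises the barrier, counted from the reactant at its lowest located minimum, by 6.4 kcal/mol, both in electronic energy in the gas phase.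

I turn to where the step leads. The step has a reaction energy in electronic energy between the minima at the two ends of the path at B3LYP-D3(BJ)/def2-SVP in the gas phase that comes to -27.2 kcal/mol. It also has a reaction energy in electronic energy between the minima at the two ends of the path at ωB97M-V/def2-TZVP//B3LYP-D3(BJ)/def2-SVP in the gas phase that comes to -24.8 kcal/mol.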